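Notes to self, one step to keep straight: `COC[CH-:5][S@+:6](C)[CH:7]1CCC[CH2:4]1>>COC[CH2:5][S:6]C.C1C[CH:7]=[CH:4]C1`.

On seeing these structures the forecaster thought of C5 as an internal base for H4 on C4.

Reading the drawing: C5 carries the negative charge and a methoxymethyl group, and it is bonded to S6, which carries the positive charge. S6 also bears a methyl group and is bonded to C7 of a five-membered carbon ring. C4 is the ring neighbour of C7 and holds H4. Going across the arrow, H4-C5 forms, H4-C4 breaks, C7-S6 breaks, and C4-C7 rises to a double bond. As drawn, from left to right, this step is an alpha',beta elimination of a free sulfonium ylide over five centres, the ylide carbon taking the beta hydrogen, giving an alkene and a sulfide.

Back to the forecaster's reasoning. The forecaster argued that the methoxymethyl group would stabilize the ylide only a little. It inferred that C5 would remain a strong base, eager to take the hydrogen. Sulfur should be a good leaving group. The forecaster pictured the ring hydrogen on C4 as already close to eclipsed with C7-S6, and it concluded that the syn geometry would be cheap to reach. It reasoned that turning a zwitterion into two neutral closed-shell molecules would be strongly favourable, and it thought this driving force would lower the barrier. The barrier was thought to reflect the cost of the cyclic arrangement balanced against that driving force. At the saddle point the carbon-sulfur bond should be noticeably stretched but still some way from broken. The transferring hydrogen should stand roughly midway between its two carbons. The forecaster concluded that the transition state would be central because both the hydrogen transfer and the bond breaking would be partly advanced with neither complete.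

Now the energies. The level is ωB97M-V/def2-TZVP//B3LYP-D3(BJ)/def2-SVP in the gas phase, the energies are given in electronic energy and a barrier is counted from the reactant at its lowest located minimum, unless something else is named. Between the two ends of the step the calculation puts a reaction energy of -24.4 kcal/mol in electronic energy between the separate, relaxed molecules of the two sides at ωB97M-V/def2-TZVP//B3LYP-D3(BJ)/def2-SVP in the gas phase. The climb itself comes to a 20.5 kcal/mol barrier in electronic energy above the reactant at its lowest located minimum at ωB97M-V/def2-TZVP//B3LYP-D3(BJ)/def2-SVP in the gas phase. The blind forecast of 18.0 kcal/mol for the barrier in electronic energy above the reactant at its lowest located minimum at ωB97M-V/def2-TZVP//B3LYP-D3(BJ)/def2-SVP in the gas phase was 2.5 kcal/mol too low.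

Next, the geometry, starting on the hydrogen side. The bond that H4 starts in has an H4-C4 distance of 1.11 Å at the reactant end of the path. The optimised saddle point has an H4-C4 distance of 1.23 Å at the transition state. The forecast of 1.32 Å for H4-C4 was 0.09 Å too long, which counts as a hit.

Now the sulfur end. The reactant side of the path has a C7-S6 distance of 1.92 Å at the reactant end of the path, and the saddle point has a C7-S6 distance of 2.38 Å at the transition state. The forecast of 2.25 Å for C7-S6 was 0.13 Å too short, which counts as a hit.

The hydrogen's new partner remains to be noted. The saddle point shows an H4-C5 distance of 1.66 Å, and the path ends with an H4-C5 distance of 1.10 Å at the product end of the path. The forecast put H4 roughly midway between its two carbons, but at the saddle point it is still nearer to C4.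

Then the electronic side of the same structure. Charges are IAO charges and bond orders are Wiberg bond orders in the IAO basis, at B3LYP-D3(BJ)/def2-SVP. The ring bond shows a C4-C7 bond order of 1.24 at the transition state, and the new bond to hydrogen shows an H4-C5 bond order of 0.29. The bond order of H4-C4 at the transition state, 0.65, is larger than that of C7-S6, 0.39. For the charges, the reactant end of the path has S6 with a charge of 0.70 e at the reactant end of the path and C5 with a charge of -0.63 e. The saddle point has S6 with a charge of 0.42 e at the transition state and C5 with a charge of -0.47 e.

Last question: how far along is each bond, and what does the saddle point look like? Along the path the bonds change in one stage. H4-C4 stands at 29% of its change in bond order at the transition state, and H4-C5 stands at 28% of its change in bond order. C7-S6 stands at 48% of its change in bond order. The three forming and breaking bonds have made 35% of their change in bond order on average. The blind forecast that the transition state would be central does not hold: the saddle point is early.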